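Put the two drawings side by side, the way you would when choosing between two reagents. The cyanomethyl member is `N#CC[N:6]=[N+:1]=[N-:9].CCOC[C:7]#[CH:5]>>CCOC[c:7]1[n:6](CC#N)[n:1][n:9][cH:5]1`, and the methylsulfonyl member is `CS(=O)(=O)[N:6]=[N+:1]=[N-:9].CCOC[C:7]#[CH:5]>>CCOC[c:7]1[n:6](S(C)(=O)=O)[n:1][n:9][cH:5]1`. Both use the same alkyne, `[CH:5]#[C:7]COCC`: C5 carries a hydrogen and C7 carries the ethoxymethyl chain. The azide chain runs N6, N1, N9, and only the group on N6 differs. In one member that group joins N6 through a carbon, in the other through a sulfur. The swap therefore stands directly on a reacting atom. N6-C7 forms in this step, N9-C5 forms at the other end of the azide, and the ring closes.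

That leaves some plain questions. What does the swap do to the barrier? Does it touch the bond at N6, or the bond at the other end? Does the charge on N6 change? Where does the step end up?

The setting, unless another is named: electronic energy, ωB97M-V/def2-TZVP//B3LYP-D3(BJ)/def2-SVP, the gas phase, with a barrier measured from the separated molecules. With the swap made, from the cyanomethyl member to the methylsulfonyl member the barrier in electronic energy above the separated molecules at ωB97M-V/def2-TZVP//B3LYP-D3(BJ)/def2-SVP in the gas phase goes up by 2.5 kcal/mol, from 16.3 kcal/mol to 18.8 kcal/mol.

Now the two transition states, one bond at a time. The charges are IAO charges and the bond orders are of Wiberg's kind, in the IAO basis, at B3LYP-D3(BJ)/def2-SVP. The group stands on N6, and the bond to ask about is N6-C7. The two members are about the same in the N6-C7 distance, the charge on N9 and the charge on C5, all at the transition state.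

What about N9-C5, at the other end of the azide from the group? N9-C5 at the transition state of the cyanomethyl member, 2.19 Å, is longer than that bond at the transition state of the methylsulfonyl member, 2.13 Å.

How do the two new bonds stand against each other inside each member? N6-C7 at the transition state of the cyanomethyl member, 2.20 Å, and N9-C5, 2.19 Å, are about the same, and N9-C5 and N6-C7 are about equally far along at the transition state of the cyanomethyl member. The methylsulfonyl member has its own pair: N9-C5 at the transition state of the methylsulfonyl member, 2.13 Å, is shorter than N6-C7, 2.20 Å.

Back to the atom that carries the group: what charge sits on N6? The charge on N6 at the transition state of the methylsulfonyl member, -0.47 e, is more negative than that at the transition state of the cyanomethyl member, -0.21 e.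

How far along the path do these saddle points sit? The transition state is early in both members.

And where does the step end? The reaction energy in electronic energy between the separate, relaxed molecules of the two sides at ωB97M-V/def2-TZVP//B3LYP-D3(BJ)/def2-SVP in the gas phase for the cyanomethyl member, -78.0 kcal/mol, is lower than that for the methylsulfonyl member, -67.0 kcal/mol.

A last look at the barriers: the barrier in electronic energy above the separated molecules at B3LYP-D3(BJ)/def2-SVP in the gas phase for the cyanomethyl member, 9.2 kcal/mol, and that for the methylsulfonyl member, 9.5 kcal/mol, are about the same.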